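In `C/[N:8]=[CH:9]/C.[H]/N=[CH:7]\[NH:2]O>>[H]/N=[CH:7]\[CH:9](C)[N:8](C)[NH:2]O`, with C9-C7 and N8-N2 to be made and N2-C7 to be broken, what is the barrier of this step, and how much does it depend on the calculation?

The bonds that change in this step: a carbon-carbon bond forms, a nitrogen-nitrogen bond forms, a carbon-nitrogen bond breaks and a carbon-nitrogen double bond becomes a single bond; the members of its class, steps that start from two molecules, drawn from a public data set and recomputed here, share this pattern. The class takes in which changing bonds share an atom and leaves out all else in a structure; in size the members go up to 10 non-hydrogen atoms.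

Start with the two molecules. One of them, `C/[CH:9]=[N:8]/C`, is an imine: N8 carries a methyl group and is double-bonded to C9, and C9 carries a methyl group and a hydrogen. The other, `[H]/N=[CH:7]\[NH:2]O`, has C7 at its middle: C7 carries a hydrogen, is double-bonded to an unlabelled nitrogen that bears a hydrogen of its own, and is single-bonded to N2. N2 carries a hydrogen and a hydroxyl group. The bond that has to open is N2-C7, and its two ends attach to the two ends of the imine double bond: C7 to C9, N2 to N8. C9-N8 drops to a single bond. At the saddle point the reacting atoms C9, N8, N2 and C7 form a ring of four atoms. The product, `[H]/N=[CH:7]\[CH:9](C)[N:8](C)[NH:2]O`, has an open chain that runs C7, C9, N8, N2: C9 is now a saturated carbon with C7 as its new neighbour, and N8 is now an amine nitrogen with N2 as its new neighbour.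

Counted from the separated molecules: electronic energies, gas phase, geometries from B3LYP-D3(BJ)/def2-SVP throughout. -1.7 kcal/mol: by so much this step's barrier moves from M06-2X/def2-TZVP, 86.9 kcal/mol, to ωB97M-V/def2-TZVP, 85.2 kcal/mol. Of its class 44 steps are computed alike: for them that move has a median of -1.7 kcal/mol, and eight of ten lie between -2.5 kcal/mol and -0.9 kcal/mol: this step lies inside that span. For a next step of this class computed alike, add the class's median to its barrier at M06-2X/def2-TZVP and allow 0.8 kcal/mol either way for the barrier at ωB97M-V/def2-TZVP: eight of ten or more of the counted steps lay inside. Left as it stands, this step's 86.9 kcal/mol at M06-2X/def2-TZVP lies 1.7 kcal/mol from its barrier at ωB97M-V/def2-TZVP; the class's median added gives a sum of 85.2 kcal/mol, 0.0 kcal/mol away: within the allowance. This step is itself among the 44 steps counted.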